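`COC/[CH:7]=[CH:3]/[CH:5]=[CH2:2].O=C/[CH:8]=[CH:1]/Cl>>COC[C@H:7]1[CH:3]=[CH:5][CH2:2][C@@H:8](C=O)[C@@H:1]1Cl`

`C/[CH:7]=[CH:3]/[CH:5]=[CH2:2].O=C/[CH:8]=[CH:1]/Cl>>C[C@H:7]1[CH:3]=[CH:5][CH2:2][C@@H:8](C=O)[C@@H:1]1Cl`

The two reactions shown share their class: either one, taken from left to right as drawn, is a Diels-Alder reaction.

The one change between the two drawings is the group on C7: methoxymethyl in the methoxymethyl member, methyl in the methyl member. On the left-hand side of each reaction stand two molecules. One is an open-chain diene running C7, C3, C5, C2, with double bonds between C3 and C7 and between C2 and C5. The other is an aldehyde with a double bond between C8 and C1: C8 carries the formyl group and C1 carries the chlorine. On the right-hand side of each stands one molecule, a six-membered carbon ring made up of C7, C3, C5, C2, C8 and C1. The right-hand side has two bonds that the left-hand side lacks: C2-C8 forms, and C7-C1 forms. C3-C7 drops to a single bond, C2-C5 drops to a single bond, and C8-C1 drops to a single bond. C5-C3 rises to a double bond. The changed group sits directly on C7, an atom whose bonds change: on the left-hand side C7 is an end carbon of the diene, and on the right-hand side it is the ring carbon bonded to C1. In the methoxymethyl member, the oxygen stands one carbon away from C7.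

A reaction energy is, for both members, the difference between the separate, relaxed molecules of the two sides, left-hand side subtracted from right-hand side; reaction energies are ranked with their signs, the more negative being the lower, and not ranked at 1.0 kcal/mol or less apart; the structures of reactants and products were optimised once, at B3LYP-D3(BJ)/def2-SVP, and both levels use them; what is compared throughout is the electronic reaction energy in the gas phase.

At B3LYP-D3(BJ)/def2-SVP the methoxymethyl member shows a reaction energy of -45.6 kcal/mol, the methyl member one of -43.4 kcal/mol; the two differ by 2.2 kcal/mol, with the methoxymethyl member the lower.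

At B3LYP-D3(BJ)/def2-TZVP, -36.4 kcal/mol is computed as the reaction energy of the methoxymethyl member, -34.9 kcal/mol as that of the methyl member; the difference comes to 1.5 kcal/mol, and the lower value belongs to the methoxymethyl member.

The difference, the methyl member's reaction energy less the methoxymethyl member's, is itself a reaction energy: that of a formal exchange, the methyl member's reaction run forwards and the methoxymethyl member's run backwards.

Putting B3LYP-D3(BJ)/def2-TZVP in place of B3LYP-D3(BJ)/def2-SVP shifts the methoxymethyl member's reaction energy by +9.2 kcal/mol and the methyl member's by +8.5 kcal/mol; that takes the difference from +2.2 kcal/mol to +1.5 kcal/mol: a change of 0.7 kcal/mol.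

Within the class (3,580 counted pairs from 3,825 reactions), this change of level shifts a reaction energy by 7.7 kcal/mol and the difference within a pair by 0.4 kcal/mol, median sizes; in eight pairs out of ten the difference changes by at most 0.9 kcal/mol; ranking is possible at B3LYP-D3(BJ)/def2-SVP for 2,304 pairs: at B3LYP-D3(BJ)/def2-TZVP the ranking comes out the same in 2,049, opposite in 27, too close to call in 228; this pair is part of that count.

In the case of one more pair from this class, take the difference at B3LYP-D3(BJ)/def2-TZVP to be its value at B3LYP-D3(BJ)/def2-SVP: within 0.9 kcal/mol of that value eight times out of ten; the lower member stays the lower in 2,049 of 2,304 pairs that can be ranked; for a single reaction energy the median shift is 7.7 kcal/mol, two times the difference's 0.4 kcal/mol or more; agreement between the two settings is counted; the accuracy of either level is a separate matter.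

For this pair the rule is off by 0.7 kcal/mol, a miss within the 0.9 kcal/mol that covers eight pairs in ten; at B3LYP-D3(BJ)/def2-SVP as at B3LYP-D3(BJ)/def2-TZVP, the lower reaction energy belongs to the methoxymethyl member.

How often such an estimate holds was counted on some computed cases of the class; for further cases it may hold less often.

The reaction energies are better taken from ωB97M-V/def2-TZVP, which on the same geometries gives -46.8 kcal/mol for the methoxymethyl member and -45.1 kcal/mol for the methyl member.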